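Look first at what sits on the reacting atoms: `[CH3:6][OH:1].CC(C)(C)[C:7](C(F)(F)F)=[O:3]>>[CH2:6]=[O:1].CC(C)(C)[C@H:7](C(F)(F)F)[OH:3]`. On the left, the alcohol carbon C6 holds H6 and O1, and O1 holds H1. In the partner, C7 is the carbonyl carbon, double-bonded to O3, and it bears a tert-butyl group and a trifluoromethyl group. What has to change? H6-C6 breaks and H6-C7 forms. O1-H1 breaks and H1-O3 forms. C6-O1 rises to a double bond, and C7-O3 drops to a single bond.

As drawn, from left to right, this step is an uncatalysed transfer of two hydrogens from an alcohol to a carbonyl group.

The saddle point and the minima on both sides were optimised at B3LYP-D3(BJ)/def2-SVP, and every other level you meet here is a single point on those structures. Two questions are open. How high is the barrier at the level of the geometry? And what does each of the other levels give for this same saddle point?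

Unless the sentence names something else, read every energy as electronic energy at B3LYP-D3(BJ)/def2-SVP in the gas phase and every barrier as measured from the separated molecules. The calculation gives an 18.6 kcal/mol barrier in electronic energy above the separated molecules at B3LYP-D3(BJ)/def2-SVP in the gas phase. And for the step as a whole? You get a reaction energy of 0.0 kcal/mol in electronic energy between the separate, relaxed molecules of the two sides at B3LYP-D3(BJ)/def2-SVP in the gas phase.

Now take B3LYP/def2-SVP. What stands there for the barrier? You find a 24.1 kcal/mol barrier in electronic energy above the separated molecules at B3LYP/def2-SVP//B3LYP-D3(BJ)/def2-SVP in the gas phase. For the step as a whole it has a reaction energy of 1.0 kcal/mol in electronic energy between the separate, relaxed molecules of the two sides at B3LYP/def2-SVP//B3LYP-D3(BJ)/def2-SVP in the gas phase. What does the dispersion term do on this saddle point? At B3LYP-D3(BJ)/def2-SVP, in electronic energy, the D3(BJ) dispersion term lowers the barrier, counted from the separated molecules, by 5.5 kcal/mol.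

On to M06-2X/6-31G(d). How high is the barrier now? The answer is a 24.8 kcal/mol barrier in electronic energy above the separated molecules at M06-2X/6-31G(d)//B3LYP-D3(BJ)/def2-SVP in the gas phase. The step as a whole comes with a reaction energy of 0.1 kcal/mol in electronic energy between the separate, relaxed molecules of the two sides at M06-2X/6-31G(d)//B3LYP-D3(BJ)/def2-SVP in the gas phase. And the shift? Going from B3LYP-D3(BJ)/def2-SVP to M06-2X/6-31G(d)//B3LYP-D3(BJ)/def2-SVP, in electronic energy in the gas phase, raises the barrier, counted from the separated molecules, by 6.2 kcal/mol.

Next comes PBE0-D3(BJ)/def2-TZVP. Here you read a 21.7 kcal/mol barrier in electronic energy above the separated molecules at PBE0-D3(BJ)/def2-TZVP//B3LYP-D3(BJ)/def2-SVP in the gas phase. Beside it stands a reaction energy of 1.9 kcal/mol in electronic energy between the separate, relaxed molecules of the two sides at PBE0-D3(BJ)/def2-TZVP//B3LYP-D3(BJ)/def2-SVP in the gas phase. Going from B3LYP-D3(BJ)/def2-SVP to PBE0-D3(BJ)/def2-TZVP//B3LYP-D3(BJ)/def2-SVP, in electronic energy in the gas phase, raises the barrier, counted from the separated molecules, by 3.1 kcal/mol.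

Two names remain, ωB97X-D/def2-SVP and ωB97M-V/def2-TZVP. Take them in that order. What does the first of them give? Its figure is a 22.1 kcal/mol barrier in electronic energy above the separated molecules at ωB97X-D/def2-SVP//B3LYP-D3(BJ)/def2-SVP in the gas phase, and the step as a whole carries a reaction energy of -0.1 kcal/mol in electronic energy between the separate, relaxed molecules of the two sides at ωB97X-D/def2-SVP//B3LYP-D3(BJ)/def2-SVP in the gas phase. Going from B3LYP-D3(BJ)/def2-SVP to ωB97X-D/def2-SVP//B3LYP-D3(BJ)/def2-SVP, in electronic energy in the gas phase, raises the barrier, counted from the separated molecules, by 3.5 kcal/mol.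

And the second of them? The saddle point now stands at a 27.8 kcal/mol barrier in electronic energy above the separated molecules at ωB97M-V/def2-TZVP//B3LYP-D3(BJ)/def2-SVP in the gas phase, and the step as a whole has a reaction energy of 0.4 kcal/mol in electronic energy between the separate, relaxed molecules of the two sides at ωB97M-V/def2-TZVP//B3LYP-D3(BJ)/def2-SVP in the gas phase. Going from B3LYP-D3(BJ)/def2-SVP to ωB97M-V/def2-TZVP//B3LYP-D3(BJ)/def2-SVP, in electronic energy in the gas phase, raises the barrier, counted from the separated molecules, by 9.2 kcal/mol.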